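`[Pd+:2]<-1(<-[P:5](C)(C)c2ccccc2[P:1]1(C)C)[C@@H:6](C(OC)=O)[CH2:3]c1cn(-c2ccc(cc2)OC)c(cc1)=O`

Next to the metal you find P1 and P5, held in a five-membered chelate ring, and C6, which carries a methyl ester and leads on to C3 with its pyridone ring. Here is the step: `[Pd+:2]<-1(<-[P:5](C)(C)c2ccccc2[P:1]1(C)C)[C@@H:6](C(OC)=O)[CH2:3]c1cn(-c2ccc(cc2)OC)c(cc1)=O>>[PdH+:2]<-1<-2(<-[CH:6](=[CH:3]1c1cn(-c3ccc(cc3)OC)c(=O)cc1)C(OC)=O)<-[P:5](c1ccccc1[P:1]2(C)C)(C)C` The step is the loss of a beta hydrogen from a cationic palladium alkyl to the metal. An arrow marks a ligand atom that lends electrons to the metal, and arrows from neighbouring carbons stand for one side-on hold. Both geometries and energies come from OrbMol v2, a neural network potential. What holds the phosphorus atoms together? In the starting complex Pd2 bears bis(dimethylphosphino)benzene. What else touches the metal? The drawing omits it, but at the start H3 and C3 are already held by Pd2, an agostic contact. Which bonds change? As drawn, Pd2-H3 forms, and C3-H3 breaks; C3 joins Pd2 as part of the bound alkene. And where do the groups stand around the metal? On Pd2, C6 lies opposite P5 at the start and the former H3 opposite P1 at the end, and no rearranged form was computed. What becomes of the alkene? The bound alkene ends with its two groups on opposite sides of the double bond. What about the charge? The system is a cation with one charge, treated without a counterion.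

The forecaster saw the drawing, the kind of step and a note on the starting form, with no number in hand, and reasoned that the cost of bringing the bond to the metal had already been paid, leaving only a short slide of H3 from C3 onto Pd2 and a small barrier. The rigid chelate, in that view, held the phosphorus donors at a fixed bite and left a site for the hydrogen, so little reorganisation seemed necessary. The main penalty appeared to lie in placing H3 opposite P1, two strong donors facing each other across the metal. The ester on C6 was judged to strengthen the bond from C6 to Pd2 and to make the new alkene a poorer donor to the cation, pushing up both the barrier and the end energy a little. The pyridone ring on C3 counted as a help, since the new double bond would conjugate with it and with the ester, offsetting part of the loss. The end form was therefore placed a little uphill of the agostic start, and the saddle point was judged late, with H3 almost a finished hydride on the metal.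

Follow the hydrogen first: how far has it travelled? C3-H3 goes from 1.19 Å in the reactant form to 1.73 Å at the transition state, and at the transition state Pd2-H3 is 1.60 Å, in the product form 1.58 Å. Now the verdicts on geometry: the guess of 1.60 Å for Pd2-H3 at the transition state met the computed value, and the guess of 1.50 Å for C3-H3 at the saddle came out 0.23 Å too short. How does C3 sit on the metal meanwhile? In the reactant form Pd2-C3 is 2.32 Å, at the transition state 2.31 Å. And C6? Pd2-C6 goes from 2.05 Å in the reactant form to 2.15 Å at the transition state and to 2.29 Å in the product form. What of the bond between the two carbons? C6-C3 is 1.41 Å in the transition state, against 1.49 Å in the reactant form and 1.37 Å in the product form. Finally, the two phosphorus donors: in the reactant form Pd2-P5 is 2.33 Å, at the saddle point 2.27 Å, in the product form 2.22 Å, and Pd2-P1 runs from 2.24 Å in the reactant form to 2.31 Å in the transition state and to 2.34 Å in the product form.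

You now have the geometry, and the energies come next. OrbMol v2 was fitted to ωB97M-V/def2-TZVPD, and a small network trained at this level on like steps corrected the electronic energies. Electronic energies include no zero-point energy, and a hydrogen moves in this step. Barriers start from the first minimum, as gas-phase electronic energy. The step costs a barrier that comes to 4.9 kcal/mol. A single initial conformer underlies the barrier. Where does it finish? Counted from the start, the final form is 1.1 kcal/mol higher. And the forecast energies? For the barrier the forecast was 6.0 kcal/mol, 1.1 kcal/mol too high, and the guess for end minus start, 3.0 kcal/mol, ended up 1.9 kcal/mol too high.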